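Start with me at the reactant end of the path, with the two partners exactly as drawn. Here is the whole step, with labels on the reacting atoms: `CC(=O)[N-:1]/[N+:7](C)=[N:5]/C.C[C:9](C)=[CH2:8]>>CC(=O)[N:1]1[N:7](C)[N:5](C)[C:9](C)(C)[CH2:8]1`. The step drawn here, read from left to right, is a 1,3-dipolar cycloaddition of an azimine to an alkene.

Take the left-hand partner, `C/[N:5]=[N+:7](\C)[N-:1]C(C)=O`, and walk along its three nitrogens. N1 carries the acetyl group and a formal negative charge. N7, in the middle, carries a methyl group and a formal positive charge; it is joined to N1 by a single bond and to N5 by a double bond. N5 carries the other methyl group. Now look at the alkene, `[CH2:8]=[C:9](C)C`. C8 is a bare methylene end, and C9 holds two methyl groups.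

Turn to the right-hand side, `CC(=O)[N:1]1[CH2:8][C:9](C)(C)[N:5](C)[N:7]1C`. You are looking at a five-membered ring. Walk around it and you meet N1, N7, N5, C9 and C8, then N1 again. Every group you met on the left is still in place, and the formal charges on N1 and N7 are gone. Read the drawing and you can list the changes yourself. Two bonds form: N5-C9 and N1-C8. N5-N7 drops to a single bond, and C9-C8 drops to a single bond.

To follow these atoms along the path, you need two conventions. Unless something else is named, an energy here is an electronic energy at B3LYP-D3(BJ)/def2-SVP in the gas phase, and a barrier is counted from the complex of the two partners. Charges are IAO charges and bond orders are Wiberg bond orders in the IAO basis.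

Keep your eye on the pairs N5 with C9 and N1 with C8. At 4% of the stretch of the path in which the bonds change the electronic energy at B3LYP-D3(BJ)/def2-SVP in the gas phase is 9.4 kcal/mol above the complex of the two partners, with N5-C9 at 2.69 Å (bond order 0.05), N1-C8 at 2.66 Å (0.06).

Where does the transition state lie? The transition state lies at 52% of the stretch of the path in which the bonds change. How high is it? In the calculation the climb comes out as an 18.6 kcal/mol barrier in electronic energy above the complex of the two partners at B3LYP-D3(BJ)/def2-SVP in the gas phase. Next to that figure stands a 22.2 kcal/mol barrier in electronic energy above the complex of the two partners at ωB97M-V/def2-TZVP//B3LYP-D3(BJ)/def2-SVP in the gas phase. How far have the two forming bonds come at that point? The two forming bonds have made 39% of their change in bond order at the transition state, on average: by that measure (under 40% early, over 60% late) it is early; where it lies on the way, in per cent of the stretch, is another measure.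

Do N5-C9 and N1-C8 change one after the other, or together? Along the path N5-C9 and N1-C8 change together. The path runs in one stage.

Where do N5-C9 and N1-C8 stand toward the close of the stretch in which they change? At 96% of the stretch of the path in which the bonds change the electronic energy at B3LYP-D3(BJ)/def2-SVP in the gas phase is 11.7 kcal/mol below the complex of the two partners, with N5-C9 at 1.63 Å (bond order 0.88), N1-C8 at 1.58 Å (0.91). At 96% of that stretch the path is not yet at its end: the energy there lies 12.5 kcal/mol above the minimum at the product end of the path. The step has a reaction energy in electronic energy between the minima at the two ends of the path at B3LYP-D3(BJ)/def2-SVP in the gas phase that comes to -24.2 kcal/mol.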